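`C/C=[C:9](/C)[NH:4][C:1](N)=[O:3]`

Look at C9-O3 and C9-N4 in this reaction: `C/C=[C:9](/C)[NH:4][C:1](N)=[O:3]>>[H]/[N:4]=[C:1](\N)[O:3]/[C:9](C)=C\C`. In this step a carbon-oxygen bond forms, a carbon-nitrogen bond breaks, a carbon-nitrogen single bond becomes a double bond and a carbon-oxygen double bond becomes a single bond; the steps of its class, steps that start from one molecule, taken from two public data sets and computed anew, all share this pattern of bonds between the same elements. Of a structure only the changing bonds, and which of them have an atom in common, decide on membership; 10 non-hydrogen atoms is the largest member's size.

Read the left side of the arrow with me. What is the starting molecule? It is a urea: C1 is the carbonyl carbon, double-bonded to O3, and it carries an unlabelled amino group as well as N4. N4 bears one hydrogen and joins the urea to an alkenyl group through C9. And what do you find on C9? A methyl group, and a double bond to a carbon that bears one hydrogen and a second methyl group.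

Now take the right side. Which atom holds the alkenyl group there? O3 does: a new C9-O3 bond ties the oxygen to C9, and C9-N4 is lost. Where does that leave C1? C1-N4 rises to a double bond, and C1-O3 drops to a single bond. You now have an isourea, with O3 bearing C1 and C9, and N4 bearing C1 and its hydrogen. How many atoms make up the ring at the saddle point? Four: C1, O3, C9 and N4.

Gas phase, electronic energies, barriers from the minimum at the reactant end of the path; the geometries come from B3LYP-D3(BJ)/def2-SVP. The barrier of this step: 68.3 kcal/mol at M06-2X/def2-TZVP; 65.7 kcal/mol at ωB97M-V/def2-TZVP; the move, -2.6 kcal/mol. The class's own record, 122 steps computed alike: a median move of -2.3 kcal/mol, eight of ten from -3.6 kcal/mol to -1.6 kcal/mol: this step lies inside that span. The rule to carry over to a next step of this class computed alike: barrier at M06-2X/def2-TZVP plus the class's median gives the barrier at ωB97M-V/def2-TZVP, within 1.3 kcal/mol for eight of ten or more of the steps counted. Left as it stands, this step's 68.3 kcal/mol at M06-2X/def2-TZVP lies 2.6 kcal/mol from its barrier at ωB97M-V/def2-TZVP; with the median added the sum reads 66.0 kcal/mol and misses by 0.3 kcal/mol: within the allowance. This step is itself among the 122 steps counted.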